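What the forecaster could see in this case was the drawn reaction, the list of bonds that change, the level, the medium and the question asked; what it could not see was any number of the calculation. The reaction is `[H]/N=[C:4]([C:1](C)=O)/[CH:9]=[N:3]/N>>C[C:1](=O)[N:3](N)[CH:9]=[C:4]=N`. On the left, C1 is the carbonyl carbon of an acetyl group and is bonded to C4. C4 also carries a doubly bonded nitrogen and is bonded to C9, and C9 is doubly bonded to N3, which carries an amino group. On the right, N3 carries the acetyl group and keeps its amino group, C9 is doubly bonded to C4, and C4 is doubly bonded to its nitrogen. The acetyl group has therefore moved from C4 to N3: the C1-N3 bond forms, the C1-C4 bond breaks, C4-C9 rises to a double bond and C9-N3 drops to a single bond. The drawing shows neither how high the barrier stands nor how long the two changing bonds are at the transition state, and it leaves open where along the path that point lies.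

The forecaster pictured C1 bridging C4 and N3 across C9 in a four-center arrangement. It reasoned that a shift through such an array should be intrinsically costly. The forecaster judged that the two partial bonds at C1 would be weak at the crossing point. It expected the amino group on N3 to assist attack on C1. The imino nitrogen on C4 should likewise stabilize the developing cumulated unit. The forecaster weighed this help against that cost and judged what the barrier should be. From the structures the step should be somewhat uphill, with a conjugated imine and ketone exchanged for an amide-like hydrazide and a cumulated unit. The forecaster concluded that the transition state should be central. The two partial bonds should be close in length. It expected the forming bond to nitrogen to be the slightly shorter of the two, on the reasoning that a nitrogen-carbon bond should be shorter than a carbon-carbon bond.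

For the energies that come next, the level is ωB97M-V/def2-TZVP//B3LYP-D3(BJ)/def2-SVP in the gas phase and the energies are given in electronic energy, unless something else is named; a barrier is counted from the minimum at the reactant end of the path. Across the whole rearrangement, along the path the bonds change in one stage. The step as a whole carries a reaction energy in electronic energy between the minima at the two ends of the path at ωB97M-V/def2-TZVP//B3LYP-D3(BJ)/def2-SVP in the gas phase that comes to 8.8 kcal/mol. How high is the climb between the two minima? The barrier in electronic energy above the minimum at the reactant end of the path in the gas phase, always with the saddle point and the minima on both sides as optimised at B3LYP-D3(BJ)/def2-SVP, comes to 56.4 kcal/mol at B3LYP-D3(BJ)/def2-SVP, 57.7 kcal/mol at M06-2X/def2-TZVP and 57.5 kcal/mol at ωB97M-V/def2-TZVP. The blind forecast of 42.0 kcal/mol for the barrier in electronic energy above the minimum at the reactant end of the path at ωB97M-V/def2-TZVP//B3LYP-D3(BJ)/def2-SVP in the gas phase came out 15.5 kcal/mol too low.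

The forming bond comes next. The calculation sets a C1-N3 distance of 1.38 Å at the product end of the path against a C1-N3 distance of 1.57 Å at the transition state. The forecast of 1.95 Å for C1-N3 came out 0.38 Å too long. For the breaking bond, the path starts from a C1-C4 distance of 1.55 Å at the reactant end of the path and reaches a C1-C4 distance of 1.94 Å at the transition state. The forecast of 2.00 Å for C1-C4 came out 0.06 Å too long, which counts as a hit.

Lengths are one measure of the structure, and bond orders and charges are another. Here the bond orders are of Wiberg's kind, in the IAO basis and the charges are IAO charges, at B3LYP-D3(BJ)/def2-SVP. The optimised structure has a C1-N3 bond order of 0.75 at the transition state and a C1-C4 bond order of 0.45. Along the chain it has a C4-C9 bond order of 1.30 and a C9-N3 bond order of 1.42. At C1 the calculation pairs a charge of 0.35 e on C1 at the reactant end of the path with a charge of 0.34 e on C1 at the transition state. For C4 the same comparison sets a charge of 0.10 e on C4 at the reactant end of the path beside a charge of 0.06 e on C4 at the transition state. At N3 the pair is a charge of -0.15 e on N3 at the reactant end of the path and a charge of 0.01 e on N3 at the transition state.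

How far have the two bonds at C1 come? C1-N3 stands at 64% of its change in bond order, and C1-C4 stands at 52% of its change in bond order. The two forming and breaking bonds have made 58% of their change in bond order on average, with a synchronicity of 0.90 at the transition state. On the look of the transition state, the blind forecast that the transition state would be central holds: this is a central transition state.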